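A: Start from the bonds. In `C[C:1](C)([OH:3])[CH:4](N)[CH:5]=O` the new bond C5-O3 forms. Two bonds are given up: C4-C5 breaks and C1-O3 breaks. C1-C4, drawn single in the reactant, rises to a double bond.

B: Then the hydroxyl oxygen O3 leaves the carbon with the two methyl groups and ends on the aldehyde carbon C5. What are the fragments?

A: `C[C:1](C)=[CH:4]N`, which keeps C1, C4 and the amino group, and `O=[CH:5][OH:3]`, which holds C5 and O3. The whole step is `C[C:1](C)([OH:3])[CH:4](N)[CH:5]=O>>C[C:1](C)=[CH:4]N.O=[CH:5][OH:3]`.

B: Which atoms take part at the saddle point?

A: C1, O3, C5 and C4. At the transition state these reacting atoms form a ring of four atoms.

B: One saddle point, then, with a minimum on each side. How high is the barrier, and how does the number differ from one level to another? Fix the convention before any energy.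

A: For everything below, the level is B3LYP-D3(BJ)/def2-SVP in the gas phase and the energies are given in electronic energy, unless something else is named; a barrier is counted from the minimum at the reactant end of the path. The other levels are single points on those same optimised structures.

B: Then the barriers, one level after another.

A: In the calculation, on the geometries optimised at B3LYP-D3(BJ)/def2-SVP, the saddle point's and those of the minima on both sides, the barrier in electronic energy above the minimum at the reactant end of the path in the gas phase comes to 51.7 kcal/mol at B3LYP-D3(BJ)/def2-SVP, 51.5 kcal/mol at B3LYP/def2-SVP and 55.6 kcal/mol at ωB97M-V/def2-TZVP.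

B: And the reaction energies, in the same order of levels?

A: The geometry's own level yields a reaction energy in electronic energy between the minima at the two ends of the path at B3LYP-D3(BJ)/def2-SVP in the gas phase that comes to -9.3 kcal/mol. With the dispersion term left out, the result is a reaction energy in electronic energy between the minima at the two ends of the path at B3LYP/def2-SVP//B3LYP-D3(BJ)/def2-SVP in the gas phase that comes to -10.8 kcal/mol. The third level has a reaction energy in electronic energy between the minima at the two ends of the path at ωB97M-V/def2-TZVP//B3LYP-D3(BJ)/def2-SVP in the gas phase that comes to -5.0 kcal/mol.

B: Now the shifts of the barrier against the geometry's own level. What does the dispersion term do?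

A: For this saddle point, at B3LYP-D3(BJ)/def2-SVP, in electronic energy, the D3(BJ) dispersion term moves the barrier, counted from the minimum at the reactant end of the path, by 0.2 kcal/mol, which counts as about the same.

B: And the change to the third level?

A: On the same structures, going from B3LYP-D3(BJ)/def2-SVP to ωB97M-V/def2-TZVP//B3LYP-D3(BJ)/def2-SVP, in electronic energy in the gas phase, raises the barrier, counted from the minimum at the reactant end of the path, by 3.9 kcal/mol.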